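Two dienes, one nitroso partner, and the drawn structures come up for reading now. The bromo diene `[CH2:4]=[CH:6][C:5](=[CH2:3])Br` carries bromine on C5, the methoxy diene `[CH2:4]=[CH:6][C:5](=[CH2:3])OC` carries a methoxy group on that same carbon, and both meet `C[N:7]=[O:1]`. C5 takes on no new partner atom, but it stands right beside C3, and C3 is the carbon that bonds to N7. In both reactions C3-N7 forms, C4-O1 forms, and a ring of six atoms closes.

From the structures one would expect the nitroso unit to offer a low-lying empty orbital for the diene's filled orbital to donate into. The forecaster reasoned that anything raising that filled orbital should lower the barrier. It reasoned that the methoxy oxygen would do exactly this by pushing electron density toward the diene ends, toward C3 in particular. Bromine was thought to be a poorer activator with weak donation offset by inductive withdrawal. The forecaster concluded that the methoxy member would have the lower barrier and that a clear gap would separate the two members.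

Energies are given in electronic energy at ωB97M-V/def2-TZVP//B3LYP-D3(BJ)/def2-SVP in the gas phase, unless something else is named, and a barrier is counted from the separated molecules. On the order of the two barriers, the blind forecast that the methoxy member would have the lower barrier does not hold: the barrier in electronic energy above the separated molecules at ωB97M-V/def2-TZVP//B3LYP-D3(BJ)/def2-SVP in the gas phase for the bromo member, 12.2 kcal/mol, is lower than that for the methoxy member, 15.1 kcal/mol. The blind forecast of 3.0 kcal/mol for the gap by which the methoxy member would lie below the other, both barriers taken in electronic energy above the separated molecules at ωB97M-V/def2-TZVP//B3LYP-D3(BJ)/def2-SVP in the gas phase, came out 5.9 kcal/mol too large. In the calculation, the barrier in electronic energy above the separated molecules at ωB97M-V/def2-TZVP//B3LYP-D3(BJ)/def2-SVP in the gas phase of the bromo member lies 2.9 kcal/mol below that of the methoxy member.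

Now the transition states, bond by bond. The bond to ask about now is C3-N7, on the carbon beside C5. C3-N7 at the transition state of the bromo member, 1.95 Å, is longer than that bond at the transition state of the methoxy member, 1.90 Å. At the other diene terminus stands C4-O1. C4-O1 at the transition state of the bromo member, 2.65 Å, is longer than that bond at the transition state of the methoxy member, 2.61 Å.

How far has each bond come? For that question, bond orders are Wiberg bond orders in the IAO basis, at B3LYP-D3(BJ)/def2-SVP. At the transition state of the bromo member, C4-O1 is less advanced than C3-N7, and at the transition state of the methoxy member, C4-O1 is less advanced than C3-N7. The two members are about the same in the mean share of their change in bond order that the two forming bonds have made and the synchronicity, all at the transition state. Along the path, the transition state is early in both members.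

The step ends in the ring products `CN1CC(Br)=CCO1` and `COC1=CCON(C)C1`, and the reaction energy in electronic energy between the separate, relaxed molecules of the two sides at ωB97M-V/def2-TZVP//B3LYP-D3(BJ)/def2-SVP in the gas phase for the methoxy member, -35.2 kcal/mol, and that for the bromo member, -36.2 kcal/mol, are about the same. Finally, for the same two members, the barrier in electronic energy above the separated molecules at B3LYP-D3(BJ)/def2-SVP in the gas phase for the methoxy member, 5.0 kcal/mol, is higher than that for the bromo member, 2.7 kcal/mol.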